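Question: how does the step `[CH:3]#[N+:6][NH-:4].N#CC1=CC(=O)[CH:7]=[CH:9]C1=O>>N#CC1=CC(=O)[C@H:7]2[NH:4][N:6]=[CH:3][C@H:9]2C1=O` run from its left side to its right side, and where on the way does its transition state stand?

The ring in which the bonds change has five atoms: C3, N6 and N4 of `[CH:3]#[N+:6][NH-:4]`, and C7 and C9 of `N#CC1=CC(=O)[CH:7]=[CH:9]C1=O`. The step drawn here, read from left to right, is a 1,3-dipolar cycloaddition of a nitrile imine to an alkene. In the drawing C3 carries one hydrogen and is joined to N6 by a triple bond. N6 bears the positive charge, and N4 bears a hydrogen and the negative charge. In the other partner, C7 and C9 are the two carbons of the ring double bond that stands apart from the cyano group, and each of them sits next to a carbonyl carbon. The cyano group is attached to the other carbon-carbon double bond of that ring, and neither this double bond nor the two carbonyl groups takes part in the drawn change.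

Two bonds form, C3-C9 and N4-C7. C9-C7 drops to a single bond. C3-N6 is a triple bond on the left and a double bond on the right. The formal charges on N6 and N4 are gone on the right, N4 keeps its hydrogen, and the new ring shares C7 and C9 with the old one. Both of these shared carbons are drawn with a defined configuration.

Barriers are counted from the complex of the two partners; unless something else is named they are given in electronic energy, in the gas phase, at B3LYP-D3(BJ)/def2-SVP. The charges are IAO charges and the bond orders are of Wiberg's kind, in the IAO basis.

Where does the transition state lie? The transition state lies at 36% of the stretch of the path in which the bonds change. The atoms to look at there are C3, C9, N4 and C7: at 36% of the stretch of the path in which the bonds change the electronic energy at B3LYP-D3(BJ)/def2-SVP in the gas phase is 5.6 kcal/mol above the complex of the two partners, with C3-C9 at 2.28 Å (bond order 0.26), N4-C7 at 2.38 Å (0.22).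

How high is the barrier of the step? The calculation puts the climb at a barrier of 5.6 kcal/mol in electronic energy above the complex of the two partners at B3LYP-D3(BJ)/def2-SVP in the gas phase. Beside it stands a barrier of 7.1 kcal/mol in electronic energy above the complex of the two partners at ωB97M-V/def2-TZVP//B3LYP-D3(BJ)/def2-SVP in the gas phase.

How much of the change in the forming bonds is done at the transition state? The two forming bonds have made 24% of their change in bond order at the transition state, on average: by that measure (under 40% early, over 60% late) it is early; where it lies on the way, in per cent of the stretch, is another measure.

The path has a single stage.

Back to C3-C9 and N4-C7: at 97% of the stretch of the path in which the bonds change the electronic energy at B3LYP-D3(BJ)/def2-SVP in the gas phase is 39.6 kcal/mol below the complex of the two partners, with C3-C9 at 1.55 Å (bond order 0.94), N4-C7 at 1.63 Å (0.88).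

At 97% of that stretch the path is not yet at its end: the energy there lies 7.8 kcal/mol above the minimum at the product end of the path. The step carries a reaction energy of -47.4 kcal/mol in electronic energy between the minima at the two ends of the path at B3LYP-D3(BJ)/def2-SVP in the gas phase.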